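Partner A is `[CH2-:9]/[N+:8](C)=[CH:6]\CC`, which bears C6, N8 and C9, and partner B is `C[C:2]#[C:5]Br`, which bears C2 and C5. In partner A the nitrogen N8 carries a methyl group and a formal positive charge. C6 bears an ethyl group, and C9 is a bare methylene end with the formal negative charge. In partner B the triple bond joins C2, which carries a methyl group, to C5, which carries the bromine.

Which bonds have to change? The product `CC[C@@H:6]1[C:5](Br)=[C:2](C)[CH2:9][N:8]1C` is a five-membered ring. To reach it, C6-C5 forms and C9-C2 forms. The reacting atoms C6, N8, C9, C2 and C5 make up a ring of five atoms at the transition state.

Which new bond would be further along there? The forecaster reasoned that the methylene end, free of substituents, should be more available for bonding. It reasoned that C6 with its ethyl group would have to meet the bromine-bearing carbon. The forecaster argued that the lone pairs of bromine should feed electron density toward C5, so that the electrophilic character would shift to C2, but this argument is mistaken, since such donation by itself would make C2 more electron-rich. On the forecaster's reasoning, one would expect C9-C2 to be the more developed and shorter contact, and C6-C5 would be the longer one.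

How high would the climb be? The forecaster thought that partner A should be a strong nucleophile and that partner B would be a fair acceptor. It reasoned that the alkyne has no carbonyl group beside it, so the barrier should not vanish.

Now the geometry of the saddle point: C6-C5 at the transition state, 2.53 Å, is shorter than C9-C2, 2.71 Å. For the contact at the ethyl-bearing carbon, the blind forecast of 2.45 Å for C6-C5 at the transition state was 0.08 Å too short, which counts as a hit. The forecast of 2.20 Å for C9-C2 was 0.51 Å too short.

How far has each bond come? Here the bond orders are of Wiberg's kind, in the IAO basis and the charges are IAO charges, at B3LYP-D3(BJ)/def2-SVP. In the optimised structure C6-C5 has made 16% of its change in bond order at the transition state, and C9-C2 has made 15% of its change in bond order. On the question of which bond is ahead: the blind forecast that C9-C2 would be further along than C6-C5 at the transition state does not hold: C6-C5 and C9-C2 are about equally far along at the transition state. As to where the structure lies between the two ends, the saddle point is early.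

Which partner gives electrons? At the frontier orbitals, the gap from the HOMO of partner A to the LUMO of partner B at B3LYP-D3(BJ)/def2-SVP, 4.4 eV, is smaller than the gap from the HOMO of partner B to the LUMO of partner A at B3LYP-D3(BJ)/def2-SVP, 7.0 eV. In the same direction, partner A has given up 0.16 e of charge at the transition state.

What is left is the energy. As a convention, barriers are counted from the complex of the two partners; unless something else is named they are given in electronic energy with zero-point energy, in the gas phase, at ωB97M-V/def2-TZVP//B3LYP-D3(BJ)/def2-SVP. The calculation finds a barrier of 6.6 kcal/mol in electronic energy with zero-point energy above the complex of the two partners at ωB97M-V/def2-TZVP//B3LYP-D3(BJ)/def2-SVP in the gas phase. Against that number, the blind forecast of 10.0 kcal/mol for the barrier in electronic energy with zero-point energy above the complex of the two partners at ωB97M-V/def2-TZVP//B3LYP-D3(BJ)/def2-SVP in the gas phase was 3.4 kcal/mol too high. The step ends with a reaction energy of -84.0 kcal/mol in electronic energy with zero-point energy between the minima at the two ends of the path at ωB97M-V/def2-TZVP//B3LYP-D3(BJ)/def2-SVP in the gas phase.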